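Notes on this pair, starting from the drawing. The methoxy reaction is `CO[C:8]([CH:2]=[CH2:3])=[CH2:1].C[C:5]#[C:9]C#N>>CO[C:8]1=[CH:2][CH2:3][C:9](C#N)=[C:5](C)[CH2:1]1`, and the ethyl diene that takes the place of its diene is `[CH2:3]=[CH:2][C:8](=[CH2:1])CC`, with the same alkyne. The alkyne carries a methyl group on C5 and a cyano group on C9. Those two groups sit directly on atoms that gain a bond. The diene termini C1 and C3 carry hydrogens only. The varied group stands on C8, which gains no new bond but is joined to C1, the terminus that bonds to C5. C3-C9 and C1-C5 form, and the drawn product has a six-membered ring with C8 in it. The one change between the two reactions is methoxy against ethyl on C8.

The forecaster reasoned that the cyano group would pull density away from the triple bond. It reasoned that the step would be governed by donation from the diene's highest occupied orbital into the alkyne's lowest empty orbital. In the forecaster's view an ethyl group would help only a little. The forecaster argued that the oxygen lone pair of a methoxy group should raise the occupied orbital and place extra density on C1. The forecaster concluded that the methoxy diene would pair with the alkyne better in both orbital energy and coefficients. The forecaster expected the methoxy member to have the lower barrier by a clear margin.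

Here the level is ωB97M-V/def2-TZVP//B3LYP-D3(BJ)/def2-SVP in the gas phase, energies are told in electronic energy and a barrier is measured from the separated molecules, save where something else is named. The blind forecast that the methoxy member would have the lower barrier does not hold: the barrier in electronic energy above the separated molecules at ωB97M-V/def2-TZVP//B3LYP-D3(BJ)/def2-SVP in the gas phase for the ethyl member, 22.4 kcal/mol, is lower than that for the methoxy member, 24.2 kcal/mol. As to the size of the gap, the blind forecast of 3.5 kcal/mol for the gap by which the methoxy member would lie below the other, both barriers taken in electronic energy above the separated molecules at ωB97M-V/def2-TZVP//B3LYP-D3(BJ)/def2-SVP in the gas phase, came out 5.3 kcal/mol too large. Stepping from ethyl to methoxy, the barrier in electronic energy above the separated molecules at ωB97M-V/def2-TZVP//B3LYP-D3(BJ)/def2-SVP in the gas phase of the methoxy member lies 1.8 kcal/mol above that of the ethyl member. A second pair of barriers comes with the geometries: the barrier in electronic energy above the separated molecules at B3LYP-D3(BJ)/def2-SVP in the gas phase for the methoxy member, 17.9 kcal/mol, is higher than that for the ethyl member, 16.5 kcal/mol.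

Now the transition states, one member beside the other. In both, the reacting atoms form a ring of six atoms. For what comes now, charges are IAO charges and bond orders are Wiberg bond orders in the IAO basis, at B3LYP-D3(BJ)/def2-SVP. The transition state is early in both members. The group stands on C8, next to C1. The bonds to ask about are C1-C5, then C3-C9. At the transition state of the methoxy member, C3-C9 is less advanced than C1-C5. Set side by side, the two members are about the same in the share of its change in bond order that C3-C9 has made, the share of its change in bond order that C1-C5 has made, the charge on C3, the charge on C9 and the charge on C5, all at the transition state. At the end of the path, the reaction energy in electronic energy between the separate, relaxed molecules of the two sides at ωB97M-V/def2-TZVP//B3LYP-D3(BJ)/def2-SVP in the gas phase for the ethyl member, -65.5 kcal/mol, and that for the methoxy member, -64.9 kcal/mol, are about the same.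

Back at the transition state, one atom is still open: C1, the terminus joined to C8. The charge on C1 at the transition state of the methoxy member, -0.33 e, is more negative than that at the transition state of the ethyl member, -0.27 e. Does the charge on C1 go along with the barrier in this pair?

In this pair the lower barrier in electronic energy above the separated molecules at ωB97M-V/def2-TZVP//B3LYP-D3(BJ)/def2-SVP in the gas phase goes with the less negative charge on C1 at the transition state.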